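`[CH:6]#[N+:5][S-:2].CO[C:1]1=[CH:8]CCC1=O`

Look first at what is drawn. The cyclic partner `CO[C:1]1=[CH:8]CCC1=O` is a five-membered ring ketone. Its ring double bond joins C1, which carries a methoxy group and sits next to the carbonyl carbon, to C8, which carries a hydrogen. The other partner is a chain of three atoms, C6, N5 and S2, with a plus charge drawn on N5 and a minus charge on S2. In `[CH:6]#[N+:5][S-:2]` the group on C6 is hydrogen; in `FC(F)[C:6]#[N+:5][S-:2]` it is difluoromethyl. That is the one change in the pair, and it sits right on an atom that gains a bond. Two bonds form: C6-C1 and S2-C8. C1-C8 drops to a single bond, and C6-N5 drops to a double bond. A new ring closes onto the old one.

The forecaster reasoned that the electronic effect of the difluoromethyl group on the barrier would be small, perhaps slightly helpful. It expected a penalty for carrying a branched fluorinated group up to C1, because that carbon would already bear the methoxy group and the carbonyl. It also thought the substituted partner would be stiffer and more stabilised than the parent, which should reach the transition state most easily. The forecaster concluded that these penalties would outweigh the electronic help and give the hydrogen member the lower barrier. The forecaster also guessed how wide that gap would be.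

What follows is electronic energy at ωB97M-V/def2-TZVP on geometries from B3LYP-D3(BJ)/def2-SVP in the gas phase wherever nothing else is named, with each barrier counted from the separated molecules. On the order of the two barriers, the blind forecast that the hydrogen member would have the lower barrier does not hold: the barrier in electronic energy above the separated molecules at ωB97M-V/def2-TZVP//B3LYP-D3(BJ)/def2-SVP in the gas phase for the difluoromethyl member, 8.1 kcal/mol, is lower than that for the hydrogen member, 11.8 kcal/mol. The blind forecast of 1.5 kcal/mol for the gap by which the hydrogen member would lie below the other, both barriers taken in electronic energy above the separated molecules at ωB97M-V/def2-TZVP//B3LYP-D3(BJ)/def2-SVP in the gas phase, came out 5.2 kcal/mol too large. The barrier in electronic energy above the separated molecules at ωB97M-V/def2-TZVP//B3LYP-D3(BJ)/def2-SVP in the gas phase of the difluoromethyl member lies 3.7 kcal/mol below that of the hydrogen member. A second pair of barriers stands beside these, and the barrier in electronic energy above the separated molecules at B3LYP-D3(BJ)/def2-SVP in the gas phase for the difluoromethyl member, 2.1 kcal/mol, is lower than that for the hydrogen member, 6.5 kcal/mol.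

With the energies in hand, go to the transition states. The group stands on C6. The next bond to ask about is C6-C1. In the optimised structures, C6-C1 at the transition state of the difluoromethyl member, 2.33 Å, is longer than that bond at the transition state of the hydrogen member, 2.28 Å. At S2-C8, on the sulfur end of the chain, S2-C8 at the transition state of the hydrogen member, 2.58 Å, is longer than that bond at the transition state of the difluoromethyl member, 2.51 Å.

How far has each bond changed? The bond orders are of Wiberg's kind, in the IAO basis, at B3LYP-D3(BJ)/def2-SVP. On that measure, the two members are about the same in the share of its change in bond order that C6-C1 has made and the share of its change in bond order that S2-C8 has made, all at the transition state. The transition state is early in both members.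

The step ends in the fused products `CO[C@]12C(=O)CC[C@H]1SN=C2C(F)F` and `CO[C@@]12C=NS[C@@H]1CCC2=O`, and the reaction energy in electronic energy between the separate, relaxed molecules of the two sides at ωB97M-V/def2-TZVP//B3LYP-D3(BJ)/def2-SVP in the gas phase for the difluoromethyl member, -48.9 kcal/mol, is lower than that for the hydrogen member, -43.7 kcal/mol.

Does a distance at the transition state go along with the barrier here?

In this pair the lower barrier in electronic energy above the separated molecules at ωB97M-V/def2-TZVP//B3LYP-D3(BJ)/def2-SVP in the gas phase goes with the shorter S2-C8 distance at the transition state.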